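Start with what the drawings show. The trimethoxysilyl member is `CO[Si](OC)(OC)[C:7]([O:2][CH2:9][CH:8]=[CH2:4])=[CH2:1]`, and the 4-nitrophenyl member is `O=[N+]([O-])c1ccc([C:7]([O:2][CH2:9][CH:8]=[CH2:4])=[CH2:1])cc1`. Both molecules carry the same allyl group on O2, and both have a terminal methylene, C1, double-bonded to C7. They differ only in the group on C7, the carbon joined to both C1 and O2.

The step, drawn for the silyl member, is `CO[Si](OC)(OC)[C:7]([O:2][CH2:9][CH:8]=[CH2:4])=[CH2:1]>>CO[Si](OC)(OC)[C:7](=[O:2])[CH2:1][CH2:4][CH:8]=[CH2:9]`. The chain C1, C7, O2, C9, C8, C4 holds six atoms, and both ends of the new connection lie on it. C1-C4 forms and O2-C9 breaks. C7-O2 rises to a double bond and C1-C7 drops to a single bond. At the other end of the chain, C9-C8 rises to a double bond and C8-C4 drops to a single bond. The varied group takes part in none of these bonds, but it sits on an atom bonded to C1 and O2, right next to the action.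

The forecaster pictured a polarized transition state with negative charge spread over O2 and C1. The forecaster reasoned that a group on C7 able to conjugate with that fragment should stabilize it. The forecaster mistakenly held that the 4-nitrophenyl ring should spread the charge out through its nitro group (a ring on C7, the fragment's middle atom, is cross-conjugated and cannot take up that charge by resonance), and judged that the trimethoxysilyl group could offer no such extended conjugation. The forecaster expected the trimethoxysilyl barrier to sit above the 4-nitrophenyl one, and it guessed a figure for the gap.

What follows is electronic energy at ωB97M-V/def2-TZVP on geometries from B3LYP-D3(BJ)/def2-SVP in the gas phase, with each barrier counted from the reactant at its lowest located minimum, wherever nothing else is named. The blind forecast that the 4-nitrophenyl member would have the lower barrier holds: the barrier in electronic energy above the reactant at its lowest located minimum at ωB97M-V/def2-TZVP//B3LYP-D3(BJ)/def2-SVP in the gas phase for the trimethoxysilyl member, 34.0 kcal/mol, is higher than that for the 4-nitrophenyl member, 29.4 kcal/mol. The blind forecast of 2.0 kcal/mol for the gap by which the 4-nitrophenyl member would lie below the other, both barriers taken in electronic energy above the reactant at its lowest located minimum at ωB97M-V/def2-TZVP//B3LYP-D3(BJ)/def2-SVP in the gas phase, came out 2.6 kcal/mol too small. Put as a plain difference between the two members, the barrier in electronic energy above the reactant at its lowest located minimum at ωB97M-V/def2-TZVP//B3LYP-D3(BJ)/def2-SVP in the gas phase of the trimethoxysilyl member lies 4.6 kcal/mol above that of the 4-nitrophenyl member.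

Now to the transition states themselves. The charges are IAO charges and the bond orders are of Wiberg's kind, in the IAO basis, at B3LYP-D3(BJ)/def2-SVP. C7 is bonded to O2, and O2-C9 is the bond to ask about next. The share of its change in bond order that O2-C9 has made at the transition state of the trimethoxysilyl member, 54%, is larger than that at the transition state of the 4-nitrophenyl member, 48%. Within the silyl member, at the transition state of the trimethoxysilyl member, O2-C9 is further along than C1-C4. Turning to the forming bond and the charges, the two members are about the same in the share of its change in bond order that C1-C4 has made, the charge on C1, the charge on O2, the charge on C9 and the charge on C4, all at the transition state. As for the place on the path, the transition state is central in both members.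

The step ends at `C=CCCC(=O)[Si](OC)(OC)OC` for one member and at `C=CCCC(=O)c1ccc([N+](=O)[O-])cc1` for the other. The reaction energy in electronic energy between the reactant and the product, each at its lowest located minimum at ωB97M-V/def2-TZVP//B3LYP-D3(BJ)/def2-SVP in the gas phase for the 4-nitrophenyl member, -19.7 kcal/mol, is lower than that for the trimethoxysilyl member, -14.2 kcal/mol. One more look at the two barriers: the barrier in electronic energy above the reactant at its lowest located minimum at B3LYP-D3(BJ)/def2-SVP in the gas phase for the trimethoxysilyl member, 27.3 kcal/mol, is higher than that for the 4-nitrophenyl member, 24.2 kcal/mol.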